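Class, look at this step with me: `CC/[CH:4]=[N+:6](/C)[CH2-:2].COC[C:8]#[CH:7]>>CC[C@@H:4]1[N:6](C)[CH2:2][C:8](COC)=[CH:7]1`. The forecaster thought of the bare methylene end C2 before anything else. It reasoned that the negative charge there would have no group to damp it.

As drawn, from left to right, this step is a 1,3-dipolar cycloaddition of an azomethine ylide to an alkyne. Partner A is `[CH2-:2]/[N+:6](C)=[CH:4]\CC`, which bears C2, C4 and N6, and partner B is `[CH:7]#[C:8]COC`, which bears C7 and C8.

Now read the drawing yourself. In partner A, N6 stands between C2 and C4. C2 is a methylene end, C4 bears an ethyl group and N6 bears a methyl group. In partner B, C7 is the terminal carbon of the triple bond and C8 bears the methoxymethyl group. Which bonds must form? C4-C7 forms and C2-C8 forms. The product is `CC[C@H]1C=C(COC)CN1C`, a five-membered ring with one carbon-carbon double bond.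

How high should the barrier be? The forecaster reasoned that the unsubstituted end of partner A would push the occupied frontier orbital of that partner high. It expected the step to be strongly favourable. It also expected the electronic part of the climb to stay low. The forecaster argued that two molecules combining into one would pay in lost translational and rotational entropy. It concluded that this cost would lift the free-energy barrier well above the electronic part.

And the two new bonds? How long would they be at the transition state? The forecaster expected them to be unequal. It reasoned that C7, the terminal carbon, could be approached more closely than C8. It also reasoned that electron flow from partner A into partner B should gather charge on the alkyne carbon away from the ether group. The forecaster concluded that C4-C7 should be the shorter, more advanced bond and that C2-C8 should trail it somewhat. The forecaster argued that both distances should still be long. It reasoned that a strongly favourable step over a low electronic barrier should pass through a transition state that looks like the separated molecules. Partner A would still be close to flat, and the alkyne would be bent only slightly. Hence the forecaster concluded that the transition state should be early.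

Now open the calculation. For what comes next, energies are given in free energy (low modes after Grimme, 1 atm) at ωB97M-V/def2-TZVP//B3LYP-D3(BJ)/def2-SVP in the gas phase and a barrier is counted from the separated molecules, unless something else is named.

How high is the saddle point? Level after level on the same structures (the saddle point and the minima on both sides, from B3LYP-D3(BJ)/def2-SVP), the barrier in free energy (low modes after Grimme, 1 atm) above the separated molecules in the gas phase reads 12.0 kcal/mol at B3LYP-D3(BJ)/def2-SVP, 13.8 kcal/mol at M06-2X/6-311+G(d,p), 11.5 kcal/mol at M06-2X/6-31G(d), 16.3 kcal/mol at ωB97X-D/def2-TZVP and 14.9 kcal/mol at ωB97M-V/def2-TZVP. The blind forecast of 19.0 kcal/mol for the barrier in free energy (low modes after Grimme, 1 atm) above the separated molecules at ωB97M-V/def2-TZVP//B3LYP-D3(BJ)/def2-SVP in the gas phase proved 4.1 kcal/mol too high.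

What happens if you change the medium? At B3LYP-D3(BJ)/def2-SVP, in electronic energy, the SMD (solvation model based on density) continuum model of acetonitrile in place of the gas phase raises the barrier, counted from the separated molecules, by 1.6 kcal/mol. For the other solvent, at B3LYP-D3(BJ)/def2-SVP, in electronic energy, the SMD (solvation model based on density) continuum model of toluene in place of the gas phase moves the barrier, counted from the separated molecules, by 1.0 kcal/mol: the two values count as about the same. And where does the path end? Beyond the saddle point stands a reaction energy that comes to -67.0 kcal/mol between the separate, relaxed molecules of the two sides, in free energy (low modes after Grimme, 1 atm) at ωB97M-V/def2-TZVP//B3LYP-D3(BJ)/def2-SVP in the gas phase.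

Turn to the geometry. The optimised saddle point has C4-C7 at 2.50 Å at the transition state. The forecast of 2.20 Å for C4-C7 proved 0.30 Å too short. The same structure has C2-C8 at 2.56 Å. The forecast of 2.35 Å for C2-C8 proved 0.21 Å too short. Set the two side by side and you can read that C2-C8 at the transition state, 2.56 Å, is longer than C4-C7, 2.50 Å. For scale, the finished ring has C4-C7 at 1.51 Å at the product end of the path and C2-C8 at 1.51 Å.

What does the path look like as a whole? The path runs in one stage, and along the path C4-C7 and C2-C8 change together.

How far have the bonds come at the top? Here by bond order is meant the Wiberg bond order in the IAO basis, by charge the IAO charge, at B3LYP-D3(BJ)/def2-SVP. The new bonds show a bond order of 0.20 for C4-C7 at the transition state and a bond order of 0.18 for C2-C8. The bonds of the old framework carry a bond order of 1.34 for C4-N6, a bond order of 1.33 for C2-N6 and a bond order of 2.64 for C7-C8. Bond by bond, C4-C7 stands at 17% of its change in bond order, and C2-C8 stands at 16% of its change in bond order. You can also read off a synchronicity of 0.96 at the transition state. The two forming bonds have made 17% of their change in bond order on average at the transition state. The blind forecast that the transition state would be early holds: the saddle point is early.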